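The bonds to make and to break can be read off the reaction as drawn, `c1(nc(cs1)-c1c2ccn[c:8](c2[nH]c1)[Cl:2])-c1c2cc(ccc2[nH]c1)Br.C1[NH:6]CCC1>>[Cl-:2].c1sc(-c2c3cc(Br)ccc3[nH]c2)nc1-c1c[nH]c2[c:8](nccc21)[NH+:6]1CCCC1`: C8-N6 forms and Cl2-C8 breaks. C8 belongs to a six-membered ring of the substrate, where it is bonded to a ring nitrogen and to Cl2. N6 is the nitrogen of the pyrrolidine, a five-membered ring, and bears one hydrogen. In the product N6 keeps that hydrogen, carries a formal positive charge and is bonded to C8, while Cl2 stands apart as chloride. The rest of the substrate, with its bromine-bearing ring and its sulfur-containing ring, is drawn unchanged on both sides.

In kind, the step is an attack by a neutral amine at a chlorine-bearing heteroaryl carbon.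

How high is the barrier of this step? To which kind of energy does a given number belong, and from which zero is it counted? Throughout, barriers count from the isolated molecules, as gas-phase electronic energy, except where stated. The neural network potential OrbMol v2 supplied both geometries and energies. On that convention this step has a barrier that comes to 20.7 kcal/mol above the separated molecules, in electronic energy. One initial conformer lies behind the barrier.

The next question concerns the kind of energy. The treatment of low modes after Grimme gives each vibration an entropy between that of a harmonic oscillator and that of a free rotor, the closer to the rotor the softer the vibration, while zero-point energy and enthalpy stay harmonic. On the scale of free energy (298 K and 1 atm, low modes treated after Grimme), the barrier from the isolated molecules lies 14.6 kcal/mol above its value in electronic energy. The step then has a barrier that comes to 35.3 kcal/mol above the separated molecules, in free energy.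

What becomes of the number when the zero moves, and the substrate and the pyrrolidine are counted as one bound pair? The same saddle point carries a barrier that comes to 29.3 kcal/mol above the partners' complex, in electronic energy. Counting from the complex of the two partners instead of the separate molecules puts 8.6 kcal/mol on the electronic barrier. Its free-energy counterpart is a barrier that comes to 31.2 kcal/mol above the complex of both partners, in free energy.

Where does the step lead? The step has a -21.9 kcal/mol reaction energy between the path's two minima, with the products still together as an ion pair (counted from the reactants' complex, not from the separated molecules), in electronic energy. The potential aims to copy ωB97M-V/def2-TZVPD. To match DFT on similar steps, the energy of the saddle point was lowered by three tenths of a kcal/mol.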